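Question: for the rearrangement `C=[C:8]1O[C:5](C)=[C:3](O)[C:1]1=[O:2]>>C=[C:8]1O[C:5]1(C)[C:3](O)=[C:1]=[O:2]`, how does a forecast made from the structures alone compare with the calculation, as to the barrier, the two critical distances and the position of the transition state?

Two bonds carry the change in the skeleton. C5-C8 forms, and C1-C8 breaks. In the reactant `C=[C:8]1O[C:5](C)=[C:3](O)[C:1]1=[O:2]`, C8 is a ring carbon that bears the exocyclic methylene group and is joined to the ring oxygen and to the carbonyl carbon C1. C5 sits on the other side of that oxygen and bears the methyl group; C3, between C5 and C1, bears the hydroxy group. When C8 lets go of C1 and attaches to C5, the ring of five atoms contracts to a ring of three atoms made of C8, the oxygen and C5, as drawn in `C=[C:8]1O[C:5]1(C)[C:3](O)=[C:1]=[O:2]`. The atoms C3, C1 and O2 are then left outside the ring as a side chain on C5. In the drawn structures C3-C1 rises to a double bond, and C3-C5 drops to a single bond. The four reacting carbons C8, C1, C3 and C5 form a ring of four atoms at the transition state.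

A forecaster who saw only these structures reasoned as follows. The reactant was taken to be a conjugated ring in which the enol, the carbonyl group and the ring oxygen support one another, whereas the product should pay for a three-membered ring with an exocyclic double bond and for a reactive cumulated side chain. The hydroxy group and the methyl group were expected to help only slightly. From this the forecaster expected a product lying high above the reactant, and hence a transition state that should come late on the path and look like the product. The forming bond should then already be close to its final length, and the breaking bond should be stretched a long way, with C1 moving toward a linear arrangement. The barrier was expected to sit somewhat above the reaction energy, with an added cost for the bridged migration.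

Now the calculation. All values come from B3LYP-D3(BJ)/def2-SVP in the gas phase, and they are what this model gives. On the course of the reaction, the path runs in one stage. The saddle point has a single imaginary frequency of 664i cm-1, and within that mode C1-C8 makes up 71% of the motion in the imaginary mode, while C5-C8 makes up 29% of the motion in the imaginary mode. For the geometry, this level gives C5-C8 at 1.64 Å and C1-C8 at 1.96 Å at the transition state. These can be set against the end points of the path, which show C1-C8 measuring 1.50 Å at the reactant end of the path and C5-C8 measuring 1.44 Å at the product end of the path. The bond orders address the same question: C5-C8 has come 63% of the way from its reactant to its product Wiberg bond order at the transition state, and C1-C8 has come 60% of the way from its reactant to its product Wiberg bond order. The flanking bonds appear as C3-C1 with a Wiberg bond order (IAO basis) of 1.36 and C3-C5 with a Wiberg bond order (IAO basis) of 1.15. The carbonyl bond is found as C1-O2 with a Wiberg bond order (IAO basis) of 1.87.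

The energies come next. At this level the step has a reaction energy of 56.6 kcal/mol in electronic energy between the minima at the two ends of the path. The climb to the saddle point comes out as a barrier of 87.8 kcal/mol in electronic energy.

The verdicts can now be taken guess by guess. On where the saddle point lies: the blind forecast that the transition state would be late holds: the transition state is late. On the forming bond: the blind forecast of 1.80 Å for C5-C8 at the transition state came out 0.16 Å too long. On the breaking bond: the forecast of 2.15 Å for C1-C8 came out 0.19 Å too long. On the energy: the blind forecast of 47.0 kcal/mol for the barrier in electronic energy above the minimum at the reactant end of the path came out 40.8 kcal/mol too low.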